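The first thought on seeing the structures goes to the five-membered ring that closes in `Clc1ccc([N:6]=[N+:7]=[N-:2])cc1.C[C:5]#[C:8]c1ccco1>>C[c:5]1[n:2][n:7][n:6](-c2ccc(Cl)cc2)[c:8]1-c1ccco1`. The step drawn here, read from left to right, is a 1,3-dipolar cycloaddition of an azide to an alkyne. Partner A is `[N-:2]=[N+:7]=[N:6]c1ccc(Cl)cc1`, which bears N2, N6 and N7, and partner B is `C[C:5]#[C:8]c1ccco1`, which bears C5 and C8. In partner A a chain of three nitrogens runs from N6, which bears the para-chlorophenyl ring, through N7 to the terminal N2. N7 carries the formal positive charge and N2 the formal negative charge. In partner B the triple bond joins C5 and C8, and C5 bears a methyl group while C8 bears a furan ring. Two bonds form, N6-C8 and N2-C5. The product thus has its aryl-bearing N6 bonded to the furyl-bearing C8, and its methyl-bearing C5 bonded to N2.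

From these structures the forecaster reasoned that the substituents would decide how far each contact advances. The forecaster thought that C8 would be the end best able to carry partial positive or radical character. It reasoned that this conjugated carbon should polarise readily toward the internal nitrogen N6. The forecaster pictured the para-chlorophenyl ring as slightly withdrawing, and it reasoned that N2 would be the softer, more exposed end. The forecaster expected N6-C8 to be the more advanced contact, and it expected N2-C5 to trail behind because the methyl end should be less polarisable. For the energy, the forecaster reasoned that the free energy would add an entropic penalty to the electronic barrier for bringing two molecules into one ordered transition structure. Conjugation with the furan ring was thought to help by raising the frontier energy of the alkyne, but the forecaster assumed that placing the two rings side by side would offset this help. The forecaster guessed a figure for the barrier and a length for each forming bond. The forecaster concluded that the transition state would be central.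

Turning to the calculation, the saddle point between the partners carries a single imaginary frequency of 383i cm-1, and the path has a single stage. Each forming bond can now be read at this point in turn. The optimised structure has N6-C8 measuring 2.33 Å at the transition state. The forecast of 2.17 Å for N6-C8 was 0.16 Å too short. For the contact at the methyl-bearing carbon, the computed structure has N2-C5 measuring 2.06 Å. The forecast of 2.28 Å for N2-C5 was 0.22 Å too long. The path ends at the ring of the product, with N6-C8 measuring 1.37 Å at the product end of the path and N2-C5 measuring 1.36 Å.

The energetic side of the step comes next. Unless the sentence names something else, read every energy as free energy (low modes after Grimme, 1 atm) at M06-2X/def2-TZVP on geometries from B3LYP-D3(BJ)/def2-SVP in the gas phase and every barrier as measured from the separated molecules. Among the frontier orbitals of the two partners, the gap from the HOMO of partner A to the LUMO of partner B at B3LYP-D3(BJ)/def2-SVP, 5.8 eV, is larger than the gap from the HOMO of partner B to the LUMO of partner A at B3LYP-D3(BJ)/def2-SVP, 4.5 eV. Reaching the shape of the saddle point costs each partner energy, and the electronic distortion energy of partner A at B3LYP-D3(BJ)/def2-SVP in the gas phase, 20.1 kcal/mol, is larger than that of partner B, 9.7 kcal/mol. The balance at the saddle point closes with the attraction between the distorted partners, and the 20.1 kcal/mol of electronic energy to distort partner A, the 9.7 kcal/mol of electronic energy to distort partner B and the electronic interaction energy of -16.2 kcal/mol between them add up to the barrier of 13.6 kcal/mol in electronic energy above the separated molecules at B3LYP-D3(BJ)/def2-SVP in the gas phase. The climb of the step comes out as a 37.6 kcal/mol barrier above the separated molecules, in free energy (low modes after Grimme, 1 atm) at M06-2X/def2-TZVP//B3LYP-D3(BJ)/def2-SVP in the gas phase. The blind forecast of 30.5 kcal/mol for the barrier in free energy (low modes after Grimme, 1 atm) above the separated molecules at M06-2X/def2-TZVP//B3LYP-D3(BJ)/def2-SVP in the gas phase was 7.1 kcal/mol too low. Beyond the saddle point lies the product, with a reaction energy that comes to -45.6 kcal/mol between the separate, relaxed molecules of the two sides, in free energy (low modes after Grimme, 1 atm) at M06-2X/def2-TZVP//B3LYP-D3(BJ)/def2-SVP in the gas phase.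

One question remains, and it concerns the bonds themselves at the saddle point. For this question, by bond order is meant the Wiberg bond order in the IAO basis, by charge the IAO charge, at B3LYP-D3(BJ)/def2-SVP. The two new contacts show a bond order of 0.21 for N6-C8 at the transition state and a bond order of 0.35 for N2-C5. Within the partners there stand a bond order of 2.07 for N7-N2 and a bond order of 2.38 for C8-C5. Measured along the whole path, N6-C8 stands at 17% of its change in bond order, and N2-C5 stands at 26% of its change in bond order. The forecast that N6-C8 would be the more advanced contact does not hold: N2-C5 is further along. The two forming bonds have made 22% of their change in bond order on average. For the motion across the saddle point, N6-C8 makes up 22% of the stretching of the two forming bonds in the imaginary mode, and N2-C5 makes up 78% of the stretching of the two forming bonds in the imaginary mode. As for the overall look of the saddle point, the blind forecast that the transition state would be central does not hold: the transition state is early.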